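Question: for the double hydrogen transfer `[H]/[N:2]=[N:1]/[H].[H]/N=[CH:9]\[NH2:6]>>[NH2:1][NH2:2].N=[C:9]=[NH:6]`, how high is the barrier at each of the levels applied to it, and what does each level give for the reaction energy?

Answer. The bonds change in a ring of six atoms at the saddle point: N1, N2, H6, N6, C9 and H9. The ring can be read off the two reactants. In `[H]/[N:2]=[N:1]/[H]` the atoms N1 and N2 are joined by a double bond, and each carries one hydrogen. In `[H]/N=[CH:9]\[NH2:6]` the carbon C9 carries H9, and its neighbour N6 carries H6. The two hydrogens pass across in the same step. Two bonds form, N1-H9 and N2-H6. Two bonds break, C9-H9 and N6-H6. Inside the ring, N1-N2 drops to a single bond and C9-N6 rises to a double bond. The products are `[NH2:1][NH2:2]` and `N=[C:9]=[NH:6]`. The second nitrogen on C9 keeps its double bond and its hydrogen on both sides of the arrow and lies outside the ring.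

The saddle point and the minima on both sides were optimised at B3LYP-D3(BJ)/def2-SVP in the gas phase; each of the other levels is a single point on those geometries. As a convention, energies are given in electronic energy at B3LYP-D3(BJ)/def2-SVP in the gas phase, unless something else is named, and a barrier is counted from the separated molecules. What is open: how high is the barrier at the level of the geometries, what do the two further levels make of it, and what is the dispersion term's part?

For the barriers, on the geometries optimised at B3LYP-D3(BJ)/def2-SVP, the saddle point's and those of the minima on both sides, the barrier in electronic energy above the separated molecules in the gas phase comes to 36.9 kcal/mol at B3LYP-D3(BJ)/def2-SVP, 40.0 kcal/mol at B3LYP/def2-SVP and 48.0 kcal/mol at M06-2X/def2-TZVP.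

Now the reaction energies, in the same order of levels. The two sides of the arrow are linked by a reaction energy in electronic energy between the separate, relaxed molecules of the two sides at B3LYP-D3(BJ)/def2-SVP in the gas phase that comes to -2.5 kcal/mol. With the dispersion term left out, the calculation finds a reaction energy in electronic energy between the separate, relaxed molecules of the two sides at B3LYP/def2-SVP//B3LYP-D3(BJ)/def2-SVP in the gas phase that comes to -2.9 kcal/mol. The third level yields a reaction energy in electronic energy between the separate, relaxed molecules of the two sides at M06-2X/def2-TZVP//B3LYP-D3(BJ)/def2-SVP in the gas phase that comes to -5.4 kcal/mol.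

There remain the shifts of the barrier. As for the dispersion term, at B3LYP-D3(BJ)/def2-SVP, in electronic energy, the D3(BJ) dispersion term lowers the barrier, counted from the separated molecules, by 3.1 kcal/mol. As for the third level, set against B3LYP-D3(BJ)/def2-SVP, M06-2X/def2-TZVP//B3LYP-D3(BJ)/def2-SVP raises the barrier, counted from the separated molecules, by 11.1 kcal/mol, both in electronic energy in the gas phase.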